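Which groups sit on the reacting atoms of `C[C:4]([O:9][C@H:7](C#N)[CH:8]=[CH2:3])=[CH2:6]`? C4 carries a methyl group and is joined to the methylene end C6 by a double bond. O9 links C4 to C7. C7 bears the cyano group and the vinyl unit made of C8 and C3.

What has to happen on the way to `C[C:4](=[O:9])[CH2:6][CH2:3]/[CH:8]=[CH:7]\C#N`? C6-C3 forms and O9-C7 breaks in the same step. C4-O9 rises to a double bond and C6-C4 drops to a single bond. C7-C8 rises to a double bond and C8-C3 drops to a single bond. The reacting atoms form a ring of six atoms at the transition state, a chair.

How high would one put the barrier from the structures alone? The forecaster reasoned that the carbon-oxygen bond must stretch before the new carbon-carbon bond pays anything back. The methyl group on C4 was expected to ease the climb slightly. The forecaster thought that the cyano group could spread radical-like character at C7. It reasoned that the cis alkene of the product would force the cyano group into a pseudoaxial place at some cost.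

What of the reaction energy? The forecaster expected a strong drive from the trade of an enol ether for a ketone. Conjugation of the new alkene with the cyano group should add to it.

A convention comes before any energy: unless something else is named, an energy here is an electronic energy at ωB97M-V/def2-TZVP on geometries from B3LYP-D3(BJ)/def2-SVP in the gas phase, and a barrier is counted from the reactant at its lowest located minimum. The calculation finds a barrier in electronic energy above the reactant at its lowest located minimum at ωB97M-V/def2-TZVP//B3LYP-D3(BJ)/def2-SVP in the gas phase that comes to 29.8 kcal/mol. Concerning this height, the blind forecast of 28.0 kcal/mol for the barrier in electronic energy above the reactant at its lowest located minimum at ωB97M-V/def2-TZVP//B3LYP-D3(BJ)/def2-SVP in the gas phase lies 1.8 kcal/mol under the calculated value and counts as a hit. The blind forecast of -23.0 kcal/mol for the reaction energy in electronic energy between the separate, relaxed molecules of the two sides at ωB97M-V/def2-TZVP//B3LYP-D3(BJ)/def2-SVP in the gas phase lies 4.7 kcal/mol over the calculated value.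

What does the kind of energy change? With zero-point energy the same saddle point has a barrier in electronic energy with zero-point energy above the reactant at its lowest located minimum at ωB97M-V/def2-TZVP//B3LYP-D3(BJ)/def2-SVP in the gas phase that comes to 28.8 kcal/mol. As for enthalpy, going from electronic energy to enthalpy at B3LYP-D3(BJ)/def2-SVP in the gas phase lowers the barrier, counted from the reactant at its lowest located minimum, by 1.4 kcal/mol. In harmonic free energy there is a barrier in free energy (harmonic, 1 atm) above the reactant at its lowest located minimum at ωB97M-V/def2-TZVP//B3LYP-D3(BJ)/def2-SVP in the gas phase that comes to 29.8 kcal/mol.

What is the treatment of low modes after Grimme? Each vibration's entropy is placed between that of a harmonic oscillator and that of a free rotor, closer to the rotor the softer the vibration, while zero-point energy and enthalpy stay harmonic. It leads to a barrier in free energy (low modes after Grimme, 1 atm) above the reactant at its lowest located minimum at ωB97M-V/def2-TZVP//B3LYP-D3(BJ)/def2-SVP in the gas phase that comes to 29.4 kcal/mol. The other standard state leaves a barrier in free energy (low modes after Grimme, 1 M) above the reactant at its lowest located minimum at ωB97M-V/def2-TZVP//B3LYP-D3(BJ)/def2-SVP in the gas phase that comes to 29.4 kcal/mol.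

From where else can one count? The path's own starting minimum yields a barrier in electronic energy above the minimum at the reactant end of the path at ωB97M-V/def2-TZVP//B3LYP-D3(BJ)/def2-SVP in the gas phase that comes to 28.6 kcal/mol.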